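On seeing `C[C:5]1=[N+:8]=[C-:7][NH:3][CH2:9]1`, the forecaster thought of a cumulated unit forced to bend. The forecaster reasoned that C5, N8 and C7 would prefer to lie close to a line. It reasoned that a small ring denies them this, so the reactant should be a high-energy species.

What changes between the drawn structures? The reactant is a ring of C5, N8, C7, N3 and C9, with a methyl group on C5. In the product `[CH2:9]=[C:5](C)[N:8]=[C:7]=[NH:3]` the ring is open: C9-N3 breaks, C5-N8 drops from a double to a single bond, and C9 is a terminal methylene carbon in which C5-C9 rises to a double bond. C7 stands between N8 and N3 with a double bond drawn to each.

How high should the barrier be? The forecaster expected an open, conjugated product and therefore a strongly exothermic step. It reasoned that electron density on C7 would push toward N3 and help to expel C9, so the barrier should come out low to moderate. Two things, the forecaster thought, would keep it from vanishing. The breaking bond was expected to have to mix with the pi system. C5 was mistakenly expected to have to rehybridise toward both of its neighbours; it is trigonal in both drawn structures, and its double bond only shifts from N8 to C9.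

What should the transition state look like? The forecaster argued that so large a release of energy should give an early transition state. It expected C9-N3 to be stretched but not cleaved, and it reasoned that the ring would limit how widely C9 and N3 could separate.

The RGD1 data set reports no path followed from this saddle point at a DFT level; it assigned the saddle point to this reaction with a trained classifier. The saddle point and the energies are the set's: electronic energies at B3LYP-D3/TZVP in the gas phase, each side as the set optimised it. Ours, at B3LYP-D3(BJ)/def2-SVP on the set's geometries, are the bond orders (Wiberg, IAO basis) and the IAO charges.

How long is the breaking bond? The optimised saddle point, where the reacting atoms form a ring of five, has C9-N3 at 2.06 Å at the transition state. On that distance, the forecast of 1.95 Å for C9-N3 was 0.11 Å too short, which counts as a hit.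

What remains of the bonding around the ring? The analysis assigns a bond order of 0.45 for C9-N3, with a bond order of 1.88 for N3-C7 and a bond order of 1.41 for N8-C7. On the carbon side of the ring there is a bond order of 1.33 for C5-C9, next to a bond order of 1.45 for C5-N8.

How high is the climb? The calculation finds a 27.6 kcal/mol barrier above the reactant. Here the blind forecast of 13.0 kcal/mol for the barrier was 14.6 kcal/mol too low.

What does the step return? The two sides are separated by a reaction energy of -30.8 kcal/mol. The way back faces a reverse barrier above the product that comes to 58.4 kcal/mol.

Where does the saddle point stand between the two sides? In terms of the breaking bond, C9-N3 stands at 57% of its change in bond order at the transition state. The blind forecast that the transition state would be early does not hold: this is a central transition state.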